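Student: How high is the barrier when these two molecules close a ring, and how far apart are the reacting atoms at the top of it?

Tutor: Let us begin where somebody without a computer would begin. The forecaster thought at once of a single event in which both new bonds would be made, with no intermediate expected between the two sides. Look at what is drawn: `COC(=O)C[N+:7](=[CH2:6])[O-:4].NC(=O)[CH:1]=[CH2:2]>>COC(=O)C[N:7]1[CH2:6][CH2:2][C@H:1](C(N)=O)[O:4]1`. To give the two molecules names, partner A is `[CH2:6]=[N+:7]([O-:4])CC(=O)OC`, which bears O4, C6 and N7, and partner B is `[CH2:2]=[CH:1]C(N)=O`, which bears C1 and C2. On the one molecule C6 is a methylene end joined to N7, and N7 carries O4 as well as the methylene group that leads to the ester. On the other molecule C2 is the methylene end of the alkene and C1 carries the amide group. C6-C2 forms and O4-C1 forms, and the product as drawn holds a ring of five atoms.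

From there the forecaster reasoned about the two ends of the alkene. It reasoned that the amide group on C1 would pull electron density away, so that C2 should be the poorer and more open site. The forecaster mistook C6 for the nucleophilic end of its molecule, which in a nitrone such as this is the oxygen. The carbon-carbon contact was therefore expected to be the more advanced of the two, and the carbon-oxygen contact was expected to be the longer one at the saddle point. For the height of the climb, the forecaster judged that an alkene with such a group and a partner with an unsubstituted carbon end should meet a middling barrier. The forecaster argued that the forming bonds would still be long at the top, and that both molecules would be only slightly bent out of their resting shape, so the saddle point should lie early on the path.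

Now to the optimised saddle point, where the reacting atoms form a ring of five atoms in the endo arrangement, with the amide carbonyl group s-cis to the reacting double bond beside it. It is marked by a single imaginary frequency of 409i cm-1. For the carbon-carbon contact the structure has C6-C2 at 2.04 Å at the transition state. The forecast of 2.19 Å for C6-C2 was 0.15 Å too long, which counts as a hit. The other contact comes out with O4-C1 at 2.25 Å. On that carbon-oxygen distance: the forecast of 2.43 Å for O4-C1 was 0.18 Å too long. For scale, once the ring has closed the path shows C6-C2 at 1.54 Å at the product end of the path and O4-C1 at 1.45 Å.

Distances are one way to ask how far a bond has come; bond orders are another. A word on terms: by bond order is meant the Wiberg bond order in the IAO basis, by charge the IAO charge, at B3LYP-D3(BJ)/def2-SVP. In these terms, C6-C2 has covered 47% of the way to its product bond order at the transition state, and O4-C1 has covered 28% of the way to its product bond order. Across the pair, the two forming bonds have made 37% of their change in bond order on average. As to where the saddle point stands on the path, the blind forecast that the transition state would be early holds: this is an early transition state.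

That leaves your question about the height. The convention comes before any energy: the level is ωB97X-D/def2-TZVP//B3LYP-D3(BJ)/def2-SVP in the gas phase and the energies are given in electronic energy, unless something else is named; a barrier is counted from the separated molecules. It helps to ask what each molecule pays to reach its shape at the saddle point. The calculation finds an electronic distortion energy of partner A of 15.5 kcal/mol at B3LYP-D3(BJ)/def2-SVP in the gas phase. For the alkene it is an electronic distortion energy of partner B of 7.9 kcal/mol at B3LYP-D3(BJ)/def2-SVP in the gas phase. Set against these costs is an electronic interaction energy of -27.1 kcal/mol between the two distorted partners at the transition state at B3LYP-D3(BJ)/def2-SVP in the gas phase. At the far side of the climb stands a reaction energy in electronic energy between the separate, relaxed molecules of the two sides at ωB97X-D/def2-TZVP//B3LYP-D3(BJ)/def2-SVP in the gas phase that comes to -38.4 kcal/mol. The climb itself comes out as a 6.2 kcal/mol barrier in electronic energy above the separated molecules at ωB97X-D/def2-TZVP//B3LYP-D3(BJ)/def2-SVP in the gas phase. The blind forecast of 15.0 kcal/mol for the barrier in electronic energy above the separated molecules at ωB97X-D/def2-TZVP//B3LYP-D3(BJ)/def2-SVP in the gas phase was 8.8 kcal/mol too high.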